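Which bonds change in this step, and what does the calculation say of its barrier? In `O=c1o[cH:5][cH:2][c:4](-c2ccccc2)[cH:7]1.Cl[C:9]#[CH:3]>>O=C1O[C@@H:5]2[CH:2]=[C:4](c3ccccc3)[C@H:7]1[CH:3]=[C:9]2Cl`, C5 carries the ring oxygen, C7 stands next to the ring's carbonyl carbon, C4 bears the phenyl group and stands between C7 and C2, C9 bears chlorine and C3 bears hydrogen. The step drawn here, read from left to right, is a Diels-Alder reaction of a 2-pyrone with an alkyne. The six-membered ring of `O=c1[cH:7][c:4](-c2ccccc2)[cH:2][cH:5]o1` holds one oxygen and five carbons, and C5, C2, C4 and C7 make up its diene. Its partner `[CH:3]#[C:9]Cl` is an alkyne with the triple bond C3-C9. Two bonds form, C7-C3 and C5-C9: the hydrogen-bearing alkyne carbon bonds to the carbon beside the carbonyl, and the chlorine-bearing alkyne carbon bonds to the carbon beside the ring oxygen. C2-C5 drops to a single bond, and C7-C4 drops to a single bond. C4-C2 rises to a double bond. C3-C9 drops from a triple to a double bond. In the product `O=C1O[C@@H:5]2[CH:2]=[C:4](c3ccccc3)[C@H:7]1[CH:3]=[C:9]2Cl`, C5 and C7 are linked by three bridges of two atoms each: C2 and C4, C9 and C3, and the ring oxygen with the carbonyl carbon. C5 and C7 are drawn as stereocentres, each with one hydrogen. Nothing was optimised in a solvent model: the gas-phase geometries are kept, and the energy in such a model is computed on them as they are; each barrier stands above the separated molecules; barriers are told in electronic energy, at B3LYP-D3(BJ)/def2-SVP. In the gas phase this step's barrier is 19.1 kcal/mol; in a conductor-like polarizable continuum model of toluene it is 19.6 kcal/mol, a shift of +0.5 kcal/mol with the change of medium. In the class as counted, 389 steps, the shift of the barrier has +0.7 kcal/mol as its median and +0.3 kcal/mol to +1.2 kcal/mol as the span of eight in ten; this step belongs to those counted and lies within that span. As for a further step of this class, add 0.7 kcal/mol to the value in the gas phase, and the result estimates that step's barrier in the conductor-like model of toluene, in most cases within 0.5 kcal/mol, the farthest that the span runs from its median; the margin is as wide as the shift scatters in the class and says nothing of a model's accuracy; with 0.5 kcal/mol of margin on 0.7 kcal/mol, eight cases of ten share the sign of the shift, while its size runs from +0.3 kcal/mol to +1.2 kcal/mol. Taking this step as the case, 19.1 kcal/mol plus 0.7 kcal/mol is 19.8 kcal/mol, while the conductor-like model of toluene gives 19.6 kcal/mol, and that leaves 0.2 kcal/mol, inside the margin; without the 0.7 kcal/mol of the rule the gap is 0.5 kcal/mol.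

How often such an estimate holds was counted on some computed cases of the class; for further cases it may hold less often.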